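`CCC[N-:7]/[N+:3](C)=[N:6]/C.CC(=O)[C:2]#[CH:8]`

The ring of atoms in which the bonds change has five members at the saddle point: N7, N3, N6, C2 and C8, in that order around it, with C8 closing back onto N7. The reaction as drawn is `CCC[N-:7]/[N+:3](C)=[N:6]/C.CC(=O)[C:2]#[CH:8]>>CCC[N:7]1[N:3](C)[N:6](C)[C:2](C(C)=O)=[CH:8]1`.

As drawn, from left to right, this step is a 1,3-dipolar cycloaddition of an azimine to an alkyne.

What does each molecule bring to these five positions? The azimine, `CCC[N-:7]/[N+:3](C)=[N:6]/C`, is an open chain of three nitrogens. N7 carries the propyl group and a formal negative charge. N3, the central nitrogen, carries a methyl group and a formal positive charge, and a double bond joins it to N6. N6 carries a methyl group of its own. The alkyne, `[CH:8]#[C:2]C(C)=O`, has a carbon-carbon triple bond between C2 and C8. C2 bears the acetyl group, and C8 bears a hydrogen.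

Which new bonds join the two molecules? There are two. N6-C2 forms, linking the methyl-bearing end of the nitrogen chain to the carbon with the acetyl group. N7-C8 forms, linking the propyl-bearing end to the carbon with the hydrogen.

What becomes of the bonds already present between the reacting atoms? N6-N3 drops to a single bond. C2-C8 drops from a triple bond to a double bond. Between N7 and N3, the drawing has a single bond on both sides of the arrow.

What is new in the product? In `CCC[N:7]1[CH:8]=[C:2](C(C)=O)[N:6](C)[N:3]1C`, three nitrogens in a row and two carbons make up a new ring, with the double bond between C2 and C8 and no formal charge on any atom. Each reacting atom keeps its group: propyl on N7, methyl on N3 and N6, acetyl on C2, hydrogen on C8.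

Counted from the separated molecules; in this class two molecules meet at the saddle point; all at B3LYP-D3(BJ)/def2-SVP in the gas phase, the geometries and harmonic frequencies too. Added here is the change in zero-point energy, the energy that a molecule's vibrations keep even at absolute zero. The barrier goes from 9.3 kcal/mol in electronic energy to 10.5 kcal/mol with zero-point energy: by +1.2 kcal/mol. Four in five of 338 counted reactions of the class show a correction from +0.7 kcal/mol to +1.3 kcal/mol, median +1.0 kcal/mol. For a further reaction of the class: its electronic barrier plus 1.0 kcal/mol, margin 0.3 kcal/mol: enough in at least four of five counted reactions. Here: 9.3 kcal/mol plus 1.0 kcal/mol makes 10.3 kcal/mol, against 10.5 kcal/mol computed: 0.2 kcal/mol apart, inside the margin.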